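`C[C:2]#[N+:9][S-:4].C[C:3](C)=[CH:1]CC#N>>C[C:2]1=[N:9][S:4][C@H:1](CC#N)[C:3]1(C)C`

`C[C:2]#[N+:9][S-:4].CCO[CH:1]=[C:3](C)C>>CCO[C@@H:1]1[S:4][N:9]=[C:2](C)[C:3]1(C)C`

Each of the two reactions drawn here, read from left to right, is a 1,3-dipolar cycloaddition of a nitrile sulfide to an alkene.

One change separates the two drawings: the group on C1 is cyanomethyl in the cyanomethyl member and ethoxy in the ethoxy member. The rest of the alkene is shared, and so is the partner. That partner is a nitrile sulfide, a chain of C2, N9 and S4, with a methyl group on C2, a formal plus on N9 and a formal minus on S4. The alkene has its double bond between C3 and C1. C3 carries two methyl groups; C1 carries one hydrogen and the varied group. In the cyanomethyl member, a methylene joins C1 to a cyano group. In the ethoxy member, the oxygen of the ethoxy group is bonded directly to C1. Either way, the varied group stands right on a reacting atom.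

Two bonds form in both reactions: C2-C3 and S4-C1. C3-C1, drawn double in the alkene, is a single bond in the product. C2-N9, drawn triple in the nitrile sulfide, is a double bond in the product. Each product is a neutral five-membered ring of C2, N9, S4, C1 and C3. C3 is a ring carbon with two methyl groups, and C1 is a stereocentre bearing hydrogen and the varied group.

The two barriers have one kind of zero: the separated molecules; electronic energy and the gas phase hold for every barrier here; gaps of 1.0 kcal/mol or less are left uncalled; the geometries come from B3LYP-D3(BJ)/def2-SVP for both levels.

For the cyanomethyl member the barrier at B3LYP-D3(BJ)/def2-SVP is 7.2 kcal/mol, for the ethoxy member it is 5.3 kcal/mol: the ethoxy member has the lower one, by 1.9 kcal/mol.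

The cyanomethyl member's barrier stands at 12.2 kcal/mol and the ethoxy member's at 11.2 kcal/mol at ωB97M-V/def2-TZVP: the two lie 1.0 kcal/mol apart, too close to call.

Set against B3LYP-D3(BJ)/def2-SVP, ωB97M-V/def2-TZVP moves the cyanomethyl member's barrier by +5.0 kcal/mol and the ethoxy member's by +5.9 kcal/mol; the gap between the two, counted as the ethoxy member's barrier less the cyanomethyl member's, changes from -1.9 kcal/mol to -1.0 kcal/mol, by 0.9 kcal/mol.

Across 522 counted pairs of 364 reactions in this class, by size, the median move is 5.1 kcal/mol for a barrier and 0.4 kcal/mol for a gap, and eight gaps of ten move by 0.8 kcal/mol or less; among the 284 pairs with a called gap at B3LYP-D3(BJ)/def2-SVP the order is the same at ωB97M-V/def2-TZVP for 243, the other way round for none and too close to call for 41; this pair is among those counted.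

When a further pair of the class is taken up, the estimate of the gap at ωB97M-V/def2-TZVP is the gap at B3LYP-D3(BJ)/def2-SVP, to within 0.8 kcal/mol in eight cases of ten; against a gap's 0.4 kcal/mol, a barrier's own median move is 5.1 kcal/mol: twice as much or more; these numbers are on the change of level alone, not on how true either level is.

This pair's own move of the gap, 0.9 kcal/mol, lies beyond the 0.8 kcal/mol of eight in ten; and the order that is called at B3LYP-D3(BJ)/def2-SVP cannot be called at ωB97M-V/def2-TZVP.

How often such an estimate holds was counted on some computed cases of the class; for further cases it may hold less often.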